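Can you walk me through `CC1(C)CC(=O)[N-:8]/[N+:2]1=[CH:4]/C.C[N:1]=[CH2:9]>>CC1(C)CC(=O)[N:8]2[N:2]1[C@H:4](C)[N:1](C)[CH2:9]2`, and does the barrier I quote for it depend on the level of theory?

Start with the bonds. Two new bonds have to be made: C4-N1 and N8-C9. C4 is the carbon that carries a methyl group in the left-hand molecule, and it is doubly bonded to N2, which bears the formal positive charge. N8 is bound to N2 and to the carbonyl carbon, and it bears the formal negative charge. In the partner, N1 carries a methyl group and is doubly bonded to the methylene carbon C9. No bond has to break outright: C4-N2 drops to a single bond, and N1-C9 drops to a single bond. The product holds a new five-membered ring of N8, N2, C4, N1 and C9. As drawn, from left to right, this step is a 1,3-dipolar cycloaddition of an azomethine imine to an imine.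

Now to your question about the level. The saddle point of this step, of exo shape, and the minima on both sides were optimised at B3LYP-D3(BJ)/def2-SVP in gas phase. Every other level is a single point on those geometries. That leaves three questions open. How high is the barrier at the geometry's own level? What do the other levels give on the same structures? How far from the geometry's own value does each one lie?

What follows is electronic energy at B3LYP-D3(BJ)/def2-SVP in the gas phase, with each barrier counted from the separated molecules, wherever nothing else is named. For this step the calculation arrives at a barrier that comes to 3.4 kcal/mol in electronic energy above the separated molecules at B3LYP-D3(BJ)/def2-SVP in the gas phase. A single point at a second level brings a barrier that comes to 4.2 kcal/mol in electronic energy above the separated molecules at M06-2X/6-31G(d)//B3LYP-D3(BJ)/def2-SVP in the gas phase. A third level, again as a single point, yields a barrier that comes to 8.5 kcal/mol in electronic energy above the separated molecules at ωB97X-D/def2-TZVP//B3LYP-D3(BJ)/def2-SVP in the gas phase.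

The ends of the step get their own numbers too. The step as a whole comes out at a -35.3 kcal/mol reaction energy in electronic energy between the separate, relaxed molecules of the two sides at B3LYP-D3(BJ)/def2-SVP in the gas phase. The second level puts it at a -39.3 kcal/mol reaction energy in electronic energy between the separate, relaxed molecules of the two sides at M06-2X/6-31G(d)//B3LYP-D3(BJ)/def2-SVP in the gas phase. The third level has a -35.6 kcal/mol reaction energy in electronic energy between the separate, relaxed molecules of the two sides at ωB97X-D/def2-TZVP//B3LYP-D3(BJ)/def2-SVP in the gas phase.

That leaves the gaps between the barriers, taken in the same order of levels. With B3LYP-D3(BJ)/def2-SVP as the reference, M06-2X/6-31G(d)//B3LYP-D3(BJ)/def2-SVP moves the barrier, counted from the separated molecules, by no more than 0.8 kcal/mol, in electronic energy in the gas phase: the two values count as about the same. With B3LYP-D3(BJ)/def2-SVP as the reference, ωB97X-D/def2-TZVP//B3LYP-D3(BJ)/def2-SVP gives a barrier, counted from the separated molecules, that is 5.1 kcal/mol higher, in electronic energy in the gas phase.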